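Student: How high is the barrier when this chlorinated diene meets the acrylamide, and what does the transition state look like?

Let us begin with what a forecaster had in hand who tried this blind. It saw the two drawn molecules, the product, and the list of bonds that change. It saw no energy, no length and no bond order from the calculation. To fix names: partner A is `[CH2:8]=[C:1](C)/[CH:6]=[CH:2]/Cl`, which bears C1, C2, C6 and C8, and partner B is `[CH2:3]=[CH:4]C(=O)NC`, which bears C3 and C4. The whole reaction, with labels, is `C[C:1](=[CH2:8])/[CH:6]=[CH:2]/Cl.CNC(=O)[CH:4]=[CH2:3]>>CNC(=O)[C@H:4]1[C@@H:2](Cl)[CH:6]=[C:1](C)[CH2:8][CH2:3]1`.

Read the drawing. In partner A the atoms C8, C1, C6 and C2 make a chain of four carbons with two double bonds. C8 is a methylene end, C1 bears a methyl group, and C2 bears the chlorine. In partner B the methylene carbon C3 is doubly bonded to C4, and C4 bears the amide group. C8-C3 forms and C2-C4 forms, so a ring closes. The product ring has six members, with one double bond left between C1 and C6.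

Now the forecaster's reasoning. For the barrier, the forecaster reasoned that the methyl group on C1 should help the diene. It thought the amide would be a weaker helper than an aldehyde or an ester group, and it expected the chlorine beside one of the new bonds to add to the cost. The forecaster concluded that the barrier should lie somewhat above that of a plain diene with an acrylic partner. For the geometry, the forecaster expected the two new bonds to be unequal at the saddle point. It reasoned that the bond between the two unsubstituted ends would be the shorter one, and that the bond between the two substituted carbons would be clearly longer. With both contacts still long, the forecaster judged that the transition state would be early.

Then the calculation, starting with geometry. The reacting atoms form a ring of six atoms at the saddle point, in the endo arrangement, and the path runs in one stage. The optimised structure has C8-C3 measuring 2.09 Å at the transition state. On this contact, the forecast of 2.10 Å for C8-C3 is 0.01 Å longer than the calculated value and counts as a hit. The other new contact appears as C2-C4 measuring 2.45 Å. The forecast of 2.42 Å for C2-C4 is 0.03 Å shorter than the calculated value and counts as a hit. For scale, the finished ring has C8-C3 measuring 1.53 Å at the product end of the path and C2-C4 measuring 1.53 Å.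

How far have the bonds come? One convention is needed here: charges are IAO charges and bond orders are Wiberg bond orders in the IAO basis, at B3LYP-D3(BJ)/def2-SVP. By that count, C8-C3 has made 45% of its change in bond order at the transition state, and C2-C4 has made 25% of its change in bond order. Across the pair, on average the two forming bonds stand at 35% of their change in bond order. As to the position of the saddle point along the path, the blind forecast that the transition state would be early holds: the saddle point is early.

Electrons move between the molecules as well: partner A has given up 0.08 e of charge at the transition state, and partner B has taken up 0.08 e of charge at the transition state.

What remains is the energy, and again a convention comes in front: energies are given in electronic energy at ωB97M-V/def2-TZVP//B3LYP-D3(BJ)/def2-SVP in the gas phase, unless something else is named, and a barrier is counted from the separated molecules. The geometry's own method allows the climb to be split into parts: the 19.4 kcal/mol of electronic energy to distort partner A, the 9.7 kcal/mol of electronic energy to distort partner B and the electronic interaction energy of -21.8 kcal/mol between them add up to the barrier of 7.3 kcal/mol in electronic energy above the separated molecules at B3LYP-D3(BJ)/def2-SVP in the gas phase. With the better single-point method on the same structures, the calculation gives a 15.6 kcal/mol barrier in electronic energy above the separated molecules at ωB97M-V/def2-TZVP//B3LYP-D3(BJ)/def2-SVP in the gas phase. Set against that number, the blind forecast of 22.0 kcal/mol for the barrier in electronic energy above the separated molecules at ωB97M-V/def2-TZVP//B3LYP-D3(BJ)/def2-SVP in the gas phase lies 6.4 kcal/mol over the calculated value.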